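The bonds to be made in `O=Cc1ccc([C:4]#[N+:1][S-:6])cc1.Cl[C:7]#[CH:8]>>O=Cc1ccc(-[c:4]2[n:1][s:6][c:7](Cl)[cH:8]2)cc1` are C4-C8 and S6-C7, and no bond is drawn as breaking. The step drawn here, read from left to right, is a 1,3-dipolar cycloaddition of a nitrile sulfide to an alkyne. One reactant, `O=Cc1ccc([C:4]#[N+:1][S-:6])cc1`, is the nitrile sulfide, a three-atom chain in which N1 stands between C4 and S6. C4 is triple-bonded to N1, N1 carries the formal positive charge, and the terminal S6 carries the formal negative charge. C4 also bears a benzene ring, and an aldehyde group stands para to C4 on that ring. The other reactant, `[CH:8]#[C:7]Cl`, is chloroacetylene, a terminal alkyne whose C7 bears the chlorine and whose C8 bears the hydrogen. The product, `O=Cc1ccc(-[c:4]2[cH:8][c:7](Cl)[s:6][n:1]2)cc1`, is a neutral molecule with a five-membered ring made up of C4, N1, S6, C7 and C8. The triple bonds of the two reactants, between C4 and N1 and between C8 and C7, appear there as ring bonds, and the formal charges on N1 and S6 are absent. The new bonds join the chlorine-bearing C7 to S6 and the hydrogen-bearing C8 to C4, the carbon that bears the benzene ring. The geometries come from B3LYP-D3(BJ)/def2-SVP and stay the same at both levels; reaction energies are differences between the separate, relaxed molecules of the two sides; all energies are electronic energies in the gas phase. From B3LYP-D3(BJ)/def2-SVP to B3LYP-D3(BJ)/def2-TZVP this step's reaction energy goes from -84.8 kcal/mol to -82.6 kcal/mol: the reaction energy shifts by +2.2 kcal/mol. In this class, with 396 steps counted, the median shift is +3.0 kcal/mol, with eight of ten between +1.8 kcal/mol and +4.3 kcal/mol; this step, one of those counted, lies inside that span. With a further step of this class in hand, add 3.0 kcal/mol to its reaction energy at B3LYP-D3(BJ)/def2-SVP to estimate the one at B3LYP-D3(BJ)/def2-TZVP, give or take 1.3 kcal/mol, as far as that span reaches from the median; that margin is on the change of level alone. Worked on this step, -84.8 kcal/mol plus 3.0 kcal/mol makes -81.8 kcal/mol, against -82.6 kcal/mol at B3LYP-D3(BJ)/def2-TZVP; 0.8 kcal/mol apart, inside the margin. B3LYP-D3(BJ)/def2-TZVP puts this step's reaction energy too high: on the same geometries ωB97M-V/def2-TZVP gives -92.0 kcal/mol.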